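A forecaster meeting this step has the two structures, the bonds that change, the level, the medium and the questions to answer. No energy, length, bond order or orbital energy is in view. The step as drawn is `CC(C)/[CH:3]=[S+:9]/[O-:6].O=C[CH:7]=[CH2:4]>>CC(C)[C@H:3]1[S:9][O:6][CH2:4][C@@H:7]1C=O`. On the left, C3 carries the isopropyl group and is doubly bonded to S9, and S9 bears O6. S9 carries the formal positive charge and O6 the formal negative one, which leaves C3 and O6 as the two ends of the three-atom unit. Beside it, C7 carries the aldehyde group and is doubly bonded to the methylene end C4. On the right of the arrow stands a ring of five atoms, running C3, S9, O6, C4, C7 and back to C3. C3-C7 and O6-C4 are the new bonds, while C7-C4 and C3-S9 each drop to a single bond. The isopropyl and aldehyde groups end up on neighbouring ring carbons. The step drawn here, read from left to right, is a 1,3-dipolar cycloaddition of a sulfine (a thiocarbonyl oxide) to an alkene. Partner A is `CC(C)/[CH:3]=[S+:9]/[O-:6]`, which bears C3, O6 and S9, and partner B is `[CH2:4]=[CH:7]C=O`, which bears C4 and C7.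

The forecaster started with the bonds. The forecaster reasoned that the aldehyde group would make C4 the electrophilic end of partner B. C3 should act as the softer, more carbon-like end of partner A. The forecaster argued that the carbon-carbon contact should be the stronger and more directional of the two. It concluded that C3-C7 should be the shorter forming bond at the transition state and O6-C4 the longer one. For the barrier, the forecaster judged the sulfine a weak dipole and partner B only modestly activated. It reasoned, mistakenly, that the loss of translational and rotational freedom would add to the electronic barrier in a free energy counted from the complex; that freedom is largely lost when the complex forms, leaving only the entropy cost of tightening the complex. The forecaster expected both forming bonds to be still long at the transition state and the ring to be incomplete there. It concluded that the transition state should sit at the central part of the path.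

The calculation takes up these questions one at a time, beginning with the energies. For all that comes, barriers are counted from the complex of the two partners; unless something else is named they are given in free energy (harmonic, 1 atm), in the gas phase, at B3LYP-D3(BJ)/def2-TZVP//B3LYP-D3(BJ)/def2-SVP. Across the step as a whole, the calculation gives a reaction energy of -10.1 kcal/mol in free energy (harmonic, 1 atm) between the minima at the two ends of the path at B3LYP-D3(BJ)/def2-TZVP//B3LYP-D3(BJ)/def2-SVP in the gas phase. The climb comes out as a 22.7 kcal/mol barrier in free energy (harmonic, 1 atm) above the complex of the two partners at B3LYP-D3(BJ)/def2-TZVP//B3LYP-D3(BJ)/def2-SVP in the gas phase. The blind forecast of 21.0 kcal/mol for the barrier in free energy (harmonic, 1 atm) above the complex of the two partners at B3LYP-D3(BJ)/def2-TZVP//B3LYP-D3(BJ)/def2-SVP in the gas phase was 1.7 kcal/mol too low, which counts as a hit.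

The next question concerns the geometry of the exo transition state, whose reacting atoms form a ring of five atoms and whose aldehyde carbonyl group is s-trans to the reacting C7-C4 double bond. Along the path the bonds change in one stage. The optimised structure has C3-C7 measuring 2.36 Å at the transition state. The forecast of 2.20 Å for C3-C7 was 0.16 Å too short. The carbon-oxygen contact appears as O6-C4 measuring 1.95 Å. The forecast of 2.35 Å for O6-C4 was 0.40 Å too long. For comparison, the finished ring has C3-C7 measuring 1.55 Å at the product end of the path and O6-C4 measuring 1.41 Å.

The two partners come next. Here the charges are IAO charges and the bond orders are of Wiberg's kind, in the IAO basis, at B3LYP-D3(BJ)/def2-SVP. Between the frontier orbitals of the two partners, the gap from the HOMO of partner B to the LUMO of partner A at B3LYP-D3(BJ)/def2-SVP, 5.2 eV, is larger than the gap from the HOMO of partner A to the LUMO of partner B at B3LYP-D3(BJ)/def2-SVP, 4.7 eV. The two ends of the dipole begin with C3 with a charge of -0.36 e at the reactant end of the path and O6 with a charge of -0.80 e. The same two atoms then appear as C3 with a charge of -0.23 e at the transition state and O6 with a charge of -0.66 e. Between the partners, partner A has given up 0.05 e of charge at the transition state, and partner B has taken up 0.05 e of charge at the transition state.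

The bond orders remain. The two new bonds appear as C3-C7 with a bond order of 0.30 at the transition state and O6-C4 with a bond order of 0.45. The bonds present in the partners show C3-S9 with a bond order of 1.36, C7-C4 with a bond order of 1.42 and S9-O6 with a bond order of 1.09. C3-C7 has covered 31% of the way to its product bond order, and O6-C4 has covered 45% of the way to its product bond order. On average the two forming bonds stand at 38% of their change in bond order, and the calculation reports a synchronicity of 0.81 at the transition state. On the place of this structure along the path, the blind forecast that the transition state would be central does not hold: this is an early transition state.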